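The bonds to be made in `O=[N+]([O-])c1ccc([C:8]#[N+:4][CH2-:7])cc1.FC(F)[C:2]#[CH:5]>>O=[N+]([O-])c1ccc([C:8]2=[N:4][CH2:7][C:2](C(F)F)=[CH:5]2)cc1` are C8-C5 and C7-C2, and the drawing marks none that breaks. In the nitrile ylide, `O=[N+]([O-])c1ccc([C:8]#[N+:4][CH2-:7])cc1`, C8 carries a benzene ring with a nitro group para to it. C8 is triply bonded to N4, which bears a formal positive charge, and N4 is joined to C7, a methylene end with a formal negative charge. In the alkyne, `FC(F)[C:2]#[CH:5]`, a triple bond joins C5 and C2; C5 carries a hydrogen, and C2 carries the difluoromethyl group. The chain C8, N4, C7 has two ends, and each end takes one alkyne carbon: C8 is bonded to C5 on the right of the arrow, and C7 is bonded to C2.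

The product is `O=[N+]([O-])c1ccc([C:8]2=[N:4][CH2:7][C:2](C(F)F)=[CH:5]2)cc1`. It holds a five-membered ring of four carbons and one nitrogen. Read round from C8, the ring runs C8, N4, C7, C2, C5 and back to C8. The benzene ring stays on C8, the difluoromethyl group stays on C2, and the hydrogen stays on C5. As drawn, N4 and C7 carry no formal charge in the ring, while the nitro group keeps its own formal charges. C5-C2 and C8-N4 are each drawn as a triple bond on the left and as a double bond on the right.

The step drawn here, read from left to right, is a 1,3-dipolar cycloaddition of a nitrile ylide to an alkyne.

Throughout, energies are given in electronic energy at B3LYP-D3(BJ)/def2-SVP in the gas phase, unless something else is named, and a barrier is counted from the complex of the two partners. In what comes, by bond order is meant the Wiberg bond order in the IAO basis, by charge the IAO charge.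

The atoms to look at along the path are C8 and C5, and C7 and C2: at 25% of the stretch of the path in which the bonds change the electronic energy at B3LYP-D3(BJ)/def2-SVP in the gas phase is 7.0 kcal/mol above the complex of the two partners, with C8-C5 at 2.47 Å (bond order 0.17), C7-C2 at 2.63 Å (0.13).

Where does the transition state lie? In the calculation, the transition state lies at 29% of the stretch of the path in which the bonds change.

How high is the barrier? The calculation finds a barrier in electronic energy above the complex of the two partners at B3LYP-D3(BJ)/def2-SVP in the gas phase that comes to 7.2 kcal/mol. Beside it stands a barrier in electronic energy above the complex of the two partners at ωB97M-V/def2-TZVP//B3LYP-D3(BJ)/def2-SVP in the gas phase that comes to 8.2 kcal/mol.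

How far have the two forming bonds come at the transition state? The two forming bonds have made 17% of their change in bond order at the transition state, on average: by that measure (under 40% early, over 60% late) it is early; where it lies on the way, in per cent of the stretch, is another measure.

Along the path the bonds change in one stage.

C8-C5 and C7-C2 are again the bonds to read: at 75% of the stretch of the path in which the bonds change the electronic energy at B3LYP-D3(BJ)/def2-SVP in the gas phase is 29.6 kcal/mol below the complex of the two partners, with C8-C5 at 1.92 Å (bond order 0.80), C7-C2 at 1.89 Å (0.80).

At 75% of that stretch the path is not yet at its end: the energy there lies 63.4 kcal/mol above the minimum at the product end of the path.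

For the whole step the calculation gives a reaction energy in electronic energy between the minima at the two ends of the path at B3LYP-D3(BJ)/def2-SVP in the gas phase that comes to -93.0 kcal/mol.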